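The forecaster could see the two drawn structures, the list of bonds that change, and the name of the method and the medium. It could see no energy, no length and no bond order from the calculation itself. The reactant `N[c:7]1[c:8](N)[c:1](=O)[c:9]1=O` is a four-membered carbon ring in which C7 and C8 each carry an amino group and C1 and C9 each carry a carbonyl oxygen. The product `N[C:7](=[C:9]=O)[C:8](N)=[C:1]=O` is an open chain with a ketene unit at each end. Going from one drawing to the other, the ring bond C1-C9 breaks, and the four reacting atoms C1, C8, C7 and C9 make up the ring of the transition state. With labels the step reads `N[c:7]1[c:8](N)[c:1](=O)[c:9]1=O>>N[C:7]([C:8](N)=[C:1]=O)=[C:9]=O`.

From these drawings the forecaster reasoned that the step would be a four-electron ring opening in which the two carbonyl groups would twist as the bond between them stretches. The forecaster argued that the two amino groups would feed electron density through the ring into the carbonyl groups, and that the bond to be cut would therefore belong to a stabilised cyclic array. It reasoned that cutting this bond should cost more than in a ring without the amino groups. The forecaster thought that the open chain would give up the cyclic delocalisation, so the barrier was expected to lie above the value usual for ring openings of this kind. On geometry, the forecaster assumed that the breaking bond should stand where openings of four-membered rings usually have it, shifted somewhat toward the product. It reasoned that the ketene units would still be only partly built at the saddle point. The forecaster judged that this separation would lie about midway between the closed ring and the opened chain, and it concluded that the transition state would be central.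

Geometry comes before energy. The calculation starts from C1-C9 at 1.55 Å at the reactant end of the path and places C1-C9 at 2.37 Å at the transition state. The saddle point carries a single imaginary frequency of 388i cm-1, and along the path the bonds change in one stage. For what the electrons are doing at that point a convention is needed: by bond order is meant the Wiberg bond order in the IAO basis, by charge the IAO charge, at B3LYP-D3(BJ)/def2-SVP. The calculation then gives a bond order of 0.18 for C1-C9 at the transition state, and C1-C9 has covered 82% of the way to its product bond order. The two bonds that flank the ring carbons show a bond order of 1.40 for C1-C8 and a bond order of 1.42 for C9-C7. Between the two amino-bearing carbons the calculation finds a bond order of 1.08 for C8-C7. The carbonyl carbons can be followed by their charges. The calculation gives a charge of 0.28 e on C1 at the reactant end of the path and a charge of 0.28 e on C9. At the saddle point it gives a charge of 0.31 e on C1 at the transition state and a charge of 0.30 e on C9.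

Now the question of height can be put, and it needs a convention as well: unless something else is named, an energy here is an electronic energy at M06-2X/def2-TZVP on geometries from B3LYP-D3(BJ)/def2-SVP in the gas phase, and a barrier is counted from the minimum at the reactant end of the path. The calculation gives a barrier of 46.7 kcal/mol in electronic energy above the minimum at the reactant end of the path at M06-2X/def2-TZVP//B3LYP-D3(BJ)/def2-SVP in the gas phase. How much this depends on the method is shown by a comparison of three of them: on this one geometry the barrier in electronic energy above the minimum at the reactant end of the path in the gas phase comes to 44.7 kcal/mol at B3LYP-D3(BJ)/def2-SVP, 46.7 kcal/mol at ωB97M-V/def2-TZVP and 46.7 kcal/mol at M06-2X/def2-TZVP. For the step as a whole the calculation gives a reaction energy of 33.4 kcal/mol in electronic energy between the minima at the two ends of the path at M06-2X/def2-TZVP//B3LYP-D3(BJ)/def2-SVP in the gas phase.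

The guesses can now be taken one at a time. On the height of the saddle point, the blind forecast of 42.0 kcal/mol for the barrier in electronic energy above the minimum at the reactant end of the path at M06-2X/def2-TZVP//B3LYP-D3(BJ)/def2-SVP in the gas phase came out 4.7 kcal/mol too low. On the breaking bond, the blind forecast of 2.15 Å for C1-C9 at the transition state came out 0.22 Å too short. On where the saddle point lies along the path, the blind forecast that the transition state would be central does not hold: the saddle point is late.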